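The reactant `COC[C@H:5]1[CH2:9][O:2][O:1][O:3]1` is a five-membered ring made of three adjacent oxygen atoms, O3, O1 and O2, and two carbon atoms, C5 and C9. C5 carries a methoxymethyl group and one hydrogen, and it is bonded to O3. C9 is an unsubstituted methylene end bonded to O2. In the step, C9-C5 breaks and O1-O3 breaks, so the ring falls into two molecules. C9-O2 rises to a double bond in the carbonyl oxide `[CH2:9]=[O+:2][O-:1]`, which keeps O1 on O2. O3-C5 rises to a double bond in the aldehyde `COCC=O`, which keeps the methoxymethyl group.

The forecaster reasoned that a ring holding a weak oxygen-oxygen linkage should lie high in energy and should therefore open readily. It reasoned that substituents would help the dipolar fragment only on the carbon that ends up in it, and that the methoxymethyl group on the aldehyde side should do nothing for it. The barrier was therefore expected close to that of the parent ring, or somewhat above it. For the reaction energy the forecaster argued that the new carbon-oxygen double bond should repay the lost ring bonds incompletely, and that the unsubstituted carbonyl oxide would itself be costly. A nearly balanced fragmentation with a mild cost was expected.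

Before any value is quoted the convention has to be fixed: energies are given in electronic energy at ωB97M-V/def2-TZVP//B3LYP-D3(BJ)/def2-SVP in the gas phase, unless something else is named, and a barrier is counted from the reactant at its lowest located minimum. At the saddle point the calculation finds a 26.3 kcal/mol barrier in electronic energy above the reactant at its lowest located minimum at ωB97M-V/def2-TZVP//B3LYP-D3(BJ)/def2-SVP in the gas phase. On the height of this climb, the blind forecast of 19.0 kcal/mol for the barrier in electronic energy above the reactant at its lowest located minimum at ωB97M-V/def2-TZVP//B3LYP-D3(BJ)/def2-SVP in the gas phase came out 7.3 kcal/mol too low. The blind forecast of 3.0 kcal/mol for the reaction energy in electronic energy between the separate, relaxed molecules of the two sides at ωB97M-V/def2-TZVP//B3LYP-D3(BJ)/def2-SVP in the gas phase came out 8.8 kcal/mol too low.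

The same saddle point can be quoted in other kinds of energy. With the vibrational ground level included, going from electronic energy to electronic energy with zero-point energy at B3LYP-D3(BJ)/def2-SVP in the gas phase lowers the barrier, counted from the reactant at its lowest located minimum, by 2.3 kcal/mol. The thermal terms come next: going from electronic energy to enthalpy at B3LYP-D3(BJ)/def2-SVP in the gas phase lowers the barrier, counted from the reactant at its lowest located minimum, by 2.1 kcal/mol. One step further, going from electronic energy to free energy (harmonic, 1 atm) at B3LYP-D3(BJ)/def2-SVP in the gas phase lowers the barrier, counted from the reactant at its lowest located minimum, by 2.4 kcal/mol. When the low modes are treated after Grimme, the result is a 23.9 kcal/mol barrier in free energy (low modes after Grimme, 1 atm) above the reactant at its lowest located minimum at ωB97M-V/def2-TZVP//B3LYP-D3(BJ)/def2-SVP in the gas phase. The standard state of a free energy fixes the reference concentration or pressure at which every species is counted, a molar concentration being the usual choice for dissolved species. Referred to that concentration, the step has a 23.9 kcal/mol barrier in free energy (harmonic, 1 M) above the reactant at its lowest located minimum at ωB97M-V/def2-TZVP//B3LYP-D3(BJ)/def2-SVP in the gas phase. ωB97M-V/def2-TZVP puts the barriers of this class too high, and here B3LYP-D3(BJ)/def2-SVP happens to be the better guide: in the gas phase it gives this step an electronic barrier of 16.6 kcal/mol above the reactant at its lowest located minimum.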